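Which bonds have to be made and broken in `CCCc1cc[c:7]([O:4][C:3](C)=[S:5])cc1>>CCCc1cc[c:7]([S:5][C:3](C)=[O:4])cc1`? C7-S5 has to form and C7-O4 has to break. As drawn, from left to right, this step is a 1,3 shift of an aryl group from oxygen to sulfur in O-aryl thiono compounds.

Take the left side atom by atom. What is this molecule? You are looking at a thiono ester: C3 carries a methyl group, a double bond to S5 and a single bond to O4, and O4 links C3 to the ring carbon C7. What is the ring? It is a benzene ring, and the ring carbon para to C7 carries a straight propyl chain. Both ring carbons next to C7 bear hydrogen. Now read the right side. What do you find there? A thioester, with S5 as the link between C7 and C3, and O4 as its carbonyl oxygen. Which other bonds change as you read across the arrow? O4-C3 rises to a double bond, and C3-S5 drops to a single bond. And the two heteroatoms? On the left, O4 has two neighbours, C3 and C7, while S5 has C3 alone. On the right, S5 has two neighbours, C3 and C7, while O4 has C3 alone.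

The geometries come from B3LYP-D3(BJ)/def2-SVP and stay the same at both levels; reaction energies are differences between the reactant and the product, each at its lowest located minimum; electronic energies in the gas phase are used throughout. This step's reaction energy reads -11.0 kcal/mol at B3LYP-D3(BJ)/def2-SVP and -13.5 kcal/mol at B3LYP-D3(BJ)/def2-TZVP; the shift is -2.5 kcal/mol. For this class (253 counted steps), the median shift is -2.4 kcal/mol and eight of ten fall between -2.9 kcal/mol and -2.2 kcal/mol; this step, one of those counted, lies inside that span. With a further step of this class in hand, its reaction energy at B3LYP-D3(BJ)/def2-SVP less 2.4 kcal/mol stands for the one at B3LYP-D3(BJ)/def2-TZVP; 0.5 kcal/mol is the margin, that span's farthest reach from its median; such a margin covers the move from one level to the other and says nothing of the error left at the second. On this step: -11.0 kcal/mol less 2.4 kcal/mol gives -13.4 kcal/mol, where B3LYP-D3(BJ)/def2-TZVP gives -13.5 kcal/mol, 0.1 kcal/mol away, inside the margin; if the 2.4 kcal/mol is left out, the gap comes to 2.5 kcal/mol.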